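`O=[C:3]1[O:1][C@H:11]2[CH:2]=[CH:9][C@:5]1(Cl)[CH:7]=[C:4]2C1CC1>>O=[C:3]=[O:1].Cl[c:5]1[cH:9][cH:2][cH:11][c:4](C2CC2)[cH:7]1`

`CC(C)(C)[C:4]1=[CH:7][C@:5]2(Cl)[C:3](=O)[O:1][C@H:11]1[CH:2]=[CH:9]2>>O=[C:3]=[O:1].CC(C)(C)[c:4]1[cH:11][cH:2][cH:9][c:5](Cl)[cH:7]1`

The two reactions shown share their class: either one, taken from left to right as drawn, is a retro-Diels-Alder loss of carbon dioxide from the bicyclic adduct of a 2-pyrone and an alkyne.

Both reactions begin with the same bicyclic lactone core and both give carbon dioxide. On the left-hand side of the cyclopropyl member and of the tert-butyl member stands one molecule: a six-carbon ring, C5, C9, C2, C11, C4 and C7, with double bonds C9-C2 and C7-C4, bridged across C5 and C11 by the lactone unit of C3 and O1, with chlorine on C5. On the right-hand side stand two molecules: carbon dioxide, which holds C3 and O1, and a benzene ring made of those six carbons. Two bonds break: C5-C3 and C11-O1. O1-C3 rises to a double bond. In the ring, C5-C9, C5-C7, C2-C11 and C11-C4 gain double-bond character, and C9-C2 and C7-C4 drop from drawn double bonds to ring bonds of the benzene. The one group changed stands on C4: a cyclopropyl ring in the cyclopropyl member, a tert-butyl group in the tert-butyl member. On the left-hand side, C4 is an end of neither breaking bond; it is next to C11, and C7 stands between it and C5. On the right-hand side the group sits on benzene carbon C4, with C7 between it and the chlorine-bearing C5.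

Lower means further towards the negative; at 1.0 kcal/mol or less apart, two reaction energies are too close to call; the reaction energies compared are electronic ones, for the gas phase; at neither level is a structure relaxed again: reactants and products stand as optimised at B3LYP-D3(BJ)/def2-SVP; a reaction energy is, for both members, the difference between the separate, relaxed molecules of the two sides, left-hand side subtracted from right-hand side.

The reaction energies at B3LYP/def2-SVP are -57.2 kcal/mol (the cyclopropyl member) and -55.5 kcal/mol (the tert-butyl member): the cyclopropyl member is lower in reaction energy by 1.7 kcal/mol.

At B3LYP-D3(BJ)/def2-SVP the cyclopropyl member shows a reaction energy of -51.1 kcal/mol, the tert-butyl member one of -49.1 kcal/mol; the cyclopropyl member's reaction energy is the lower of the two, by 2.0 kcal/mol.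

The tert-butyl member's reaction energy less the cyclopropyl member's equals the energy of an exchange on paper, in which the tert-butyl member's reaction runs forwards and the cyclopropyl member's backwards.

From B3LYP/def2-SVP to B3LYP-D3(BJ)/def2-SVP, +6.1 kcal/mol is the shift of the cyclopropyl member's reaction energy and +6.4 kcal/mol that of the tert-butyl member's: the difference goes from +1.7 kcal/mol to +2.0 kcal/mol, a change of 0.3 kcal/mol.

The count for this class covers 326 pairs built from 245 reactions: by size, reaction energies shift by 5.8 kcal/mol in the median and differences change by 0.2 kcal/mol; eight in ten differences change by no more than 0.4 kcal/mol; ranking is possible at B3LYP/def2-SVP for 248 pairs: at B3LYP-D3(BJ)/def2-SVP the ranking comes out the same in 236, opposite in none, too close to call in 12; this pair is part of that count.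

Given a further pair from this class, carry the difference at B3LYP/def2-SVP over unchanged; eight times out of ten the difference at B3LYP-D3(BJ)/def2-SVP lies within 0.4 kcal/mol of that; the lower member stays the lower in 236 of 248 pairs that can be ranked; the 0.2 kcal/mol of a difference compares with 5.8 kcal/mol for a reaction energy on its own: at least double; agreement between the two settings is counted; the accuracy of either level is a separate matter.

This pair: a change of 0.3 kcal/mol in the difference, within the 0.4 kcal/mol that covers eight pairs in ten; the ranking is the same both times: the cyclopropyl member lies lower at B3LYP/def2-SVP and at B3LYP-D3(BJ)/def2-SVP.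

How often such an estimate holds was counted on some computed cases of the class; for further cases it may hold less often.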